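Start with the bonds, and keep your eye on the atom labels. In `C1CC1[C:2]#[N+:1][O-:8].CC/[CH:5]=[N:7]/C>>CC[C@H:5]1[O:8][N:1]=[C:2](C2CC2)[N:7]1C` two bonds have to form, C2-N7 and O8-C5, and as drawn nothing has to break. What else differs between the two sides of the drawing? C2-N1 is drawn triple on the left and double on the right, and N7-C5 drops to a single bond. Count the new ring for yourself: C2, N1, O8, C5 and N7, five atoms.

Now the one change. The reaction you have just read carries a cyclopropyl group on C2. Its twin starts from `C=C[C:2]#[N+:1][O-:8]`, with a vinyl group on C2, and meets the same partner, `CC/[CH:5]=[N:7]/C`. Everything else stays as it was. Where does the varied group sit? Directly on C2, the atom at which the new bond C2-N7 forms.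

You now have two questions to carry along. What does swapping the group do to the barrier? And what do you find at the transition state of each member, bond by bond?

Take the barrier. A word on the convention comes in here: energies are given in electronic energy at ωB97M-V/def2-TZVP//B3LYP-D3(BJ)/def2-SVP in the gas phase and a barrier is counted from the separated molecules, unless something else is named. In the calculation, going from the cyclopropyl member to the vinyl member lowers the barrier in electronic energy above the separated molecules at ωB97M-V/def2-TZVP//B3LYP-D3(BJ)/def2-SVP in the gas phase by 1.1 kcal/mol, from 10.6 kcal/mol to 9.5 kcal/mol.

Now step inside the two transition states. For what comes next, the bond orders are of Wiberg's kind, in the IAO basis, at B3LYP-D3(BJ)/def2-SVP. Where on the path do the two saddle points lie? The transition state is early in both members.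

The varied group stands on C2. The bond to ask about next is C2-N7, and then O8-C5, on the other side of the forming ring. How far has each of them come in the two members? The two members are about the same in the mean share of their change in bond order that the two forming bonds have made, the share of its change in bond order that C2-N7 has made and the share of its change in bond order that O8-C5 has made, all at the transition state.

And how evenly do the bonds change? The synchronicity at the transition state of the vinyl member, 0.68, is smaller than that at the transition state of the cyclopropyl member, 0.81.

Where does the step end? Both products carry the same kind of five-membered ring, with N1 double-bonded to C2 and O8 joined to both N1 and C5. For the step as a whole, the reaction energy in electronic energy between the separate, relaxed molecules of the two sides at ωB97M-V/def2-TZVP//B3LYP-D3(BJ)/def2-SVP in the gas phase for the vinyl member, -44.9 kcal/mol, is higher than that for the cyclopropyl member, -47.3 kcal/mol.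

One last comparison takes the same two members at the level of the geometry optimisation, and you can set it beside the barriers you have already seen. The barrier in electronic energy above the separated molecules at B3LYP-D3(BJ)/def2-SVP in the gas phase for the cyclopropyl member, 7.1 kcal/mol, is higher than that for the vinyl member, 5.6 kcal/mol.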